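The alcohol `FC(F)[CH2:4][OH:6]` has a difluoromethyl group on its carbinol carbon C4, with H4 on C4 and H6 on O6. The aldehyde `COC[CH:3]=[O:1]` has a methoxymethyl group on its carbonyl carbon C3, and the aldehyde `C1CC1[CH:3]=[O:1]` has a cyclopropyl group on that same carbon.

What happens to these molecules? The two reactions as drawn are `FC(F)[CH2:4][OH:6].COC[CH:3]=[O:1]>>FC(F)[CH:4]=[O:6].COC[CH2:3][OH:1]` and `FC(F)[CH2:4][OH:6].C1CC1[CH:3]=[O:1]>>FC(F)[CH:4]=[O:6].C1CC1[CH2:3][OH:1]`. H4 passes from C4 to C3 and H6 passes from O6 to O1. H4-C3 and H6-O1 form, while H4-C4 and O6-H6 break. C4-O6 rises to a double bond, and C3-O1 drops to a single bond.

Where does the change sit? It is the group on C3, and C3 is an atom that gains a bond.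

What should that group do to the barrier? The forecaster reasoned that the bent ring bonds of the cyclopropyl group would conjugate with the carbonyl and stabilize the aldehyde. That stabilization should be lost as hydride arrives at C3. The forecaster expected the ether oxygen of the methoxymethyl group to withdraw electron density and make C3 a better hydride acceptor. The forecaster pictured a weak extra contact between that oxygen and the migrating hydrogen or the difluoromethyl side of the alcohol; no such contact would be open to the cyclopropyl group. Both effects should point the same way, so the methoxymethyl member should have the lower barrier. The forecaster guessed a figure for the gap between the two barriers.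

Unless something else is named, barriers are counted from the separated molecules and given in electronic energy, in the gas phase, at ωB97M-V/def2-TZVP//B3LYP-D3(BJ)/def2-SVP. The blind forecast that the methoxymethyl member would have the lower barrier holds: the barrier in electronic energy above the separated molecules at ωB97M-V/def2-TZVP//B3LYP-D3(BJ)/def2-SVP in the gas phase for the cyclopropyl member, 35.1 kcal/mol, is higher than that for the methoxymethyl member, 31.8 kcal/mol. On the size of the gap, the blind forecast of 2.0 kcal/mol for the gap by which the methoxymethyl member would lie below the other, both barriers taken in electronic energy above the separated molecules at ωB97M-V/def2-TZVP//B3LYP-D3(BJ)/def2-SVP in the gas phase, came out 1.3 kcal/mol too small, which counts as a hit.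

How do the two members stand when set directly side by side? In the calculation, the barrier in electronic energy above the separated molecules at ωB97M-V/def2-TZVP//B3LYP-D3(BJ)/def2-SVP in the gas phase of the methoxymethyl member lies 3.3 kcal/mol below that of the cyclopropyl member.

What do the two transition states look like? The group stands on C3, where H4-C3 forms. The optimised structures have 1.34 Å for H4-C3 and 1.12 Å for H6-O1 and 1.32 Å for H4-C4 and 1.28 Å for O6-H6 at the transition state of the cyclopropyl member, against 1.34 Å for H4-C3 and 1.15 Å for H6-O1 and 1.32 Å for H4-C4 and 1.25 Å for O6-H6 at the transition state of the methoxymethyl member. Bond orders are Wiberg bond orders in the IAO basis, at B3LYP-D3(BJ)/def2-SVP. The two members are about the same in the H4-C3 distance, the H6-O1 distance, the H4-C4 distance, the share of its change in bond order that H4-C3 has made, the share of its change in bond order that H6-O1 has made, the share of its change in bond order that H4-C4 has made and the share of its change in bond order that O6-H6 has made, all at the transition state.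

How evenly do the bonds change within each member? H4-C4 and H4-C3 are about equally far along at the transition state of the cyclopropyl member, and at the transition state of the cyclopropyl member, H6-O1 and O6-H6 are about equally far along. For the other member, at the transition state of the methoxymethyl member, H4-C4 and H4-C3 are about equally far along, and H6-O1 and O6-H6 are about equally far along at the transition state of the methoxymethyl member. Along the path, the transition state is central in both members.

Where does the step end? The reaction energy in electronic energy between the separate, relaxed molecules of the two sides at ωB97M-V/def2-TZVP//B3LYP-D3(BJ)/def2-SVP in the gas phase for the methoxymethyl member, 4.0 kcal/mol, is lower than that for the cyclopropyl member, 10.8 kcal/mol.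

One comparison of barriers remains. The barrier in electronic energy above the separated molecules at B3LYP-D3(BJ)/def2-SVP in the gas phase for the cyclopropyl member, 26.7 kcal/mol, is higher than that for the methoxymethyl member, 22.0 kcal/mol.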